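Question: in the step `C[C:5](=[CH2:1])[CH-:4][N+:6]#[C:9]c1ccc([N+](=O)[O-])cc1>>C[C:5]1=[CH:4][N:6]=[C:9](c2ccc([N+](=O)[O-])cc2)[CH2:1]1`, which bonds have to be made and broken, and what stands on each side?

Answer: C9-C1 has to be made, and it is the one new bond on the product side; no bond between the labelled atoms is gone from that side. C5-C1 drops to a single bond, C4-C5 rises to a double bond, and C9-N6, a triple bond on the left, is a double bond on the right.

As drawn, from left to right, this step is a 1,5-electrocyclisation of a C-vinyl nitrile ylide.

The reactant `[CH2:1]=[C:5](C)[CH-:4][N+:6]#[C:9]c1ccc([N+](=O)[O-])cc1` is an open chain. Its methylene end C1, with two hydrogens, is joined to C5, and C5 also bears a methyl group and is bonded to C4. C4 carries one hydrogen and a formal negative charge. N6 is bonded to C4 and C9 and carries a formal positive charge. C9 bears a benzene ring with a nitro group para to C9.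

The product `C[C:5]1=[CH:4][N:6]=[C:9](c2ccc([N+](=O)[O-])cc2)[CH2:1]1` has a five-membered ring of four carbons and one nitrogen. In this ring, C1 is a methylene group bonded to C9 and C5, and it is the one ring atom with no double bond. C4 and N6 carry no formal charge on this side.

Both levels are run on one set of geometries, from B3LYP-D3(BJ)/def2-SVP; each reaction energy is taken between the reactant and the product, each at its lowest located minimum; electronic energies in the gas phase are used throughout.

This step's reaction energy reads -47.7 kcal/mol at M06-2X/def2-TZVP and -52.3 kcal/mol at ωB97M-V/def2-TZVP, a shift of -4.6 kcal/mol.

Over 99 counted steps of this class, the same change of level shifts the reaction energy by -3.9 kcal/mol in the median, by -4.2 kcal/mol to -3.2 kcal/mol in eight of ten; this step is among those counted and lies under that span.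

Given a further step of the class, its reaction energy at M06-2X/def2-TZVP less 3.9 kcal/mol stands for the one at ωB97M-V/def2-TZVP, allowing 0.7 kcal/mol, that span's farthest reach from its median; that margin is on the change of level alone.

Applied to this step, the rule turns -47.7 kcal/mol into -51.6 kcal/mol (less 3.9 kcal/mol); the value computed at ωB97M-V/def2-TZVP is -52.3 kcal/mol, a gap of 0.7 kcal/mol, inside the margin; a step beyond the span's end nearer the median can still lie inside the margin, which is the span's longer side.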